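Two methoxy groups sit on the boron, a cyanomethyl group on one carbon of the triple bond and a methyl group on the aldehyde carbon in this step: `CO[B:4](OC)[CH2:2][C:8]#[C:7]CC#N.C[CH:3]=[O:5]>>CO[B:4](OC)[O:5][C@@H:3](C)[C:7](CC#N)=[C:8]=[CH2:2]`. As drawn, from left to right, this step is a propargylboration of an aldehyde, in which the far end of the triple bond takes the carbonyl carbon over a ring of six.

The left side holds two molecules. One, `CO[B:4]([CH2:2][C:8]#[C:7]CC#N)OC`, is a dimethyl boronate: its boron, B4, is attached to the methylene carbon C2, and C2 is attached to C8, one end of the triple bond between C8 and C7. The other, `C[CH:3]=[O:5]`, is acetaldehyde, with its carbonyl group between C3 and O5. The right side holds one molecule, `[CH2:2]=[C:8]=[C:7](CC#N)[C@H:3](C)[O:5][B:4](OC)OC`, an allene that carries a borate ester through oxygen. Two bonds are new on the product side: C7-C3, between two carbons, and B4-O5, between boron and oxygen. One bond is gone: C2-B4. C8-C2 rises to a double bond, C7-C8 drops from a triple to a double bond, and O5-C3 drops to a single bond. C8 is the middle carbon of the allene, and C2 is its methylene end. B4 has two oxygens and one carbon on the left side and three oxygens on the right. O5 is bound to both C3 and B4 in the product, and C3 is drawn there with a defined configuration.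

The geometries, the harmonic frequencies and the energies all come from one level, B3LYP-D3(BJ)/def2-SVP in the gas phase; in this class two molecules become one; for both reaction energies the reactant side's energy is taken off the product side's: a difference between the separate, relaxed molecules of the two sides. This step's reaction energy: -48.2 kcal/mol in electronic energy, -44.6 kcal/mol with zero-point energy; the correction is +3.6 kcal/mol. Every vibration keeps some energy even at absolute zero, its zero-point energy; one molecule made from two has more vibrations than the two had together. Over 22,029 computed steps of every class in which two molecules become one (up to 28 non-hydrogen atoms), the median correction is +4.5 kcal/mol, four in five from +3.4 kcal/mol to +5.6 kcal/mol; so a step of no known class is estimated by its electronic reaction energy plus 4.5 kcal/mol, with 1.1 kcal/mol as the margin. That count is mostly of cycloadditions, though, and a whole class of any kind can lie outside its margin. For the 34 steps counted in this class alone the correction has a median of +3.6 kcal/mol and spans +3.1 kcal/mol to +4.2 kcal/mol in four cases of five; this step lies inside that range. On a further step of the class the estimate of the reaction energy with zero-point energy is its electronic reaction energy plus 3.6 kcal/mol, give or take 0.6 kcal/mol, as far as that range reaches from the median; it is the correction's spread that the margin measures: how accurate the reaction energy is at this level is another matter. On this step, by the count of molecules alone, -48.2 kcal/mol plus 4.5 kcal/mol gives -43.7 kcal/mol, 0.9 kcal/mol from the computed -44.6 kcal/mol: inside the count's margin of 1.1 kcal/mol. With the class's median, -48.2 kcal/mol plus 3.6 kcal/mol, the estimate for this step, -44.6 kcal/mol, meets the computed value to the tenth; here the class's rule comes nearer.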